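`[CH2:8]=[NH+:3][CH2-:4].C=[C-:7][C:5](C)=[NH2+]`

Two bonds have to be made: C5-C4 forms and C8-C7 forms. No bond of either partner is broken outright. The two partners are `[CH2:8]=[NH+:3][CH2-:4]` and `C=[C-:7][C:5](C)=[NH2+]`, and what comes of them is `C=[C:7]1[C:5](C)(N)[CH2:4][NH:3][CH2:8]1`.

What do the drawn structures say about the ends that meet? In the three-atom partner, N3 stands between C8 and C4. C8 is drawn with a double bond to N3, N3 bears a positive formal charge, and C4 bears a negative one. In the other partner, C7 bears a negative formal charge and is joined to C5, which carries a methyl group and a doubly bonded, positively charged nitrogen. C4 goes to C5, and C8 goes to C7.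

What happens to the bond between C8 and N3? C8-N3 drops to a single bond, and in the product N3 is a plain amine nitrogen between two methylene groups.

Which ring comes of this? The product holds a ring of five atoms, made of C7, C5, C4, N3 and C8. C7 keeps its methylene group outside the ring, and C5 keeps its methyl group and its nitrogen, now an amino group.

What does the saddle point look like? There the reacting atoms form a ring of five atoms as well. Its geometry, like those of the minima on both sides, was optimised at B3LYP-D3(BJ)/def2-SVP in the gas phase.

How are the energies counted? Throughout, energies are given in electronic energy at B3LYP-D3(BJ)/def2-SVP in the gas phase, unless something else is named, and a barrier is counted from the separated molecules.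

How much of the barrier at the geometry's own level hangs on the dispersion term? Here, at B3LYP-D3(BJ)/def2-SVP, in electronic energy, the D3(BJ) dispersion term lowers the barrier, counted from the separated molecules, by 7.5 kcal/mol.

What does going to a second level do to the climb? In the calculation, in electronic energy in the gas phase, the change from B3LYP-D3(BJ)/def2-SVP to M06-2X/def2-TZVP//B3LYP-D3(BJ)/def2-SVP raises the barrier, counted from the separated molecules, by 2.2 kcal/mol.

And a third level? For this same saddle point, in electronic energy in the gas phase, the change from B3LYP-D3(BJ)/def2-SVP to ωB97M-V/def2-TZVP//B3LYP-D3(BJ)/def2-SVP raises the barrier, counted from the separated molecules, by 2.3 kcal/mol.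

How high, then, is the barrier at each of these levels? Computed side by side, on the geometries optimised at B3LYP-D3(BJ)/def2-SVP, the saddle point's and those of the minima on both sides, the barrier in electronic energy above the separated molecules in the gas phase comes to 3.1 kcal/mol at B3LYP-D3(BJ)/def2-SVP, 10.6 kcal/mol at B3LYP/def2-SVP, 5.3 kcal/mol at M06-2X/def2-TZVP and 5.4 kcal/mol at ωB97M-V/def2-TZVP.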